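`C/[C:7](=[N:2]\C1CC1)[N-:9][N+:8]#[C:1]c1ccccc1Cl`

If C1-N2 has to be made and no bond has to be broken outright in `C/[C:7](=[N:2]\C1CC1)[N-:9][N+:8]#[C:1]c1ccccc1Cl>>C[c:7]1[n:2](C2CC2)[c:1](-c2ccccc2Cl)[n:8][n:9]1`, how high is the barrier of this step?

As drawn, from left to right, this step is a ring closure of an N-imidoyl nitrile imine to a 4H-1,2,4-triazole.

Let us take it slowly, from the drawing. C1-N2 forms, and it is the one bond that the drawing makes; none is marked as breaking. The drawing also changes the order of bonds that are already there. C1-N8 drops from a triple to a double bond. C7-N2 drops to a single bond. N9-C7 rises to a double bond.

Now the reactant as drawn. It is an open chain with five atoms in a row: N2, C7, N9, N8 and C1. N2 carries the cyclopropyl group and is double-bonded to C7, which carries a methyl group. N9 holds a formal negative charge and N8 a formal positive charge. C1 is triply bonded to N8 and carries a phenyl ring, and the ring carbon next to the point of attachment bears a chlorine. N2 and C1 are the two ends of the chain, and they are the atoms to be joined.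

The product is a neutral molecule with a five-membered ring of three nitrogen atoms and two carbon atoms. In it, N2 bears the cyclopropyl group, C7 and C1, while C1 bears the chlorophenyl ring, N2 and N8.

The two barriers told here count from the reactant at its lowest located minimum; in this class one molecule passes through the saddle point; all at B3LYP-D3(BJ)/def2-SVP, geometries and harmonic frequencies too, as an ideal gas at 298.15 K and 1 atm. To the electronic barrier are added the changes in zero-point energy and thermal enthalpy and the entropy term, which is minus the temperature times the change in entropy. A correction of +1.3 kcal/mol leads from this step's barrier of 5.9 kcal/mol in electronic energy to 7.2 kcal/mol in free energy. Four in five of 65 counted steps of the class show a correction from 0.0 kcal/mol to +1.2 kcal/mol, median +0.6 kcal/mol; this step's correction lies over that range. To estimate a further step of this class, add 0.6 kcal/mol to its electronic barrier and expect to be within 0.6 kcal/mol, as for at least four in five counted steps. Tried on this step: 5.9 kcal/mol and 0.6 kcal/mol add up to 6.5 kcal/mol; the calculation gives 7.2 kcal/mol: 0.7 kcal/mol off, outside the margin.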